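`C[C:5](C)([CH2:8]C(F)F)[N+:3](C)(C)[O-:9]`

What sits on the reacting atoms? I read the molecule: `C[C:5](CC(F)F)([CH3:6])[N+:3](C)(C)[O-:9]`. C5 carries four groups: N3, the methyl carbon C6, another methyl group and a methylene carbon. N3 carries two methyl groups and O9. N3 has a formal plus charge and O9 a formal minus charge. The methylene carbon carries a difluoromethyl group. In the labels of the second path that carbon is C8: `C[C:5](C)([CH2:8]C(F)F)[N+:3](C)(C)[O-:9]`.

O9 ends up with a hydrogen in the drawn products. That hydrogen comes from a neighbour of C5. Here is the fork. One branch is the methyl hydrogen path: `C[C:5](CC(F)F)([CH3:6])[N+:3](C)(C)[O-:9]>>C[C:5](CC(F)F)=[CH2:6].C[N:3](C)[OH:9]`. H6-C6 breaks, H6-O9 forms and C5-N3 breaks. C6-C5 rises to a double bond. The products are `C=C(C)CC(F)F` and `CN(C)O`.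

The other branch is the methylene hydrogen path: `C[C:5](C)([CH2:8]C(F)F)[N+:3](C)(C)[O-:9]>>C[C:5](C)=[CH:8]C(F)F.C[N:3](C)[OH:9]`. H8-C8 breaks, H8-O9 forms and C5-N3 breaks. C8-C5 rises to a double bond. The products are `C[C:5](C)=[CH:8]C(F)F` and `CN(C)O`. Each path forms one bond and breaks two. The paths differ in the carbon that gives up its hydrogen. C6 bears three hydrogens and no further group. C8 bears two hydrogens and the difluoromethyl group.

The forecaster reasoned that the difluoromethyl group would withdraw electron density from C8. The forecaster thought that H8 would be more acidic for that reason. The forecaster expected that the negative charge arising at C8 would be stabilised. The forecaster expected that the methylene hydrogen path would give the more stable product. The forecaster thought that the difluoromethyl group would get in the way on that path. The forecaster judged that this cost would count for less than the other effects. The forecaster expected that the methylene hydrogen path would have the lower barrier. The forecaster guessed a figure for the gap as well.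

I fix the convention for energies now: unless the sentence names something else, read every energy as electronic energy at ωB97M-V/def2-TZVP on geometries from B3LYP-D3(BJ)/def2-SVP in the gas phase and every barrier as measured from the reactant at its lowest located minimum. The blind forecast that the methylene hydrogen path would have the lower barrier holds: the barrier in electronic energy above the reactant at its lowest located minimum at ωB97M-V/def2-TZVP//B3LYP-D3(BJ)/def2-SVP in the gas phase on the methyl hydrogen path, 26.8 kcal/mol, is higher than that on the methylene hydrogen path, 22.7 kcal/mol. As to the size of the gap, the blind forecast of 1.5 kcal/mol for the gap by which the methylene hydrogen path would lie below the other, both barriers taken in electronic energy above the reactant at its lowest located minimum at ωB97M-V/def2-TZVP//B3LYP-D3(BJ)/def2-SVP in the gas phase, came out 2.6 kcal/mol too small.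

I commit to the comparison of the two paths: the methylene hydrogen path is favoured over the methyl hydrogen path, of the paths computed. In the calculation, the barrier in electronic energy above the reactant at its lowest located minimum at ωB97M-V/def2-TZVP//B3LYP-D3(BJ)/def2-SVP in the gas phase of the methylene hydrogen path lies 4.1 kcal/mol below that of the methyl hydrogen path. One further pair of barriers: the barrier in electronic energy above the reactant at its lowest located minimum at B3LYP-D3(BJ)/def2-SVP in the gas phase on the methylene hydrogen path, 13.7 kcal/mol, is lower than that on the methyl hydrogen path, 16.9 kcal/mol. Now the two product sides. The reaction energy in electronic energy between the separate, relaxed molecules of the two sides at ωB97M-V/def2-TZVP//B3LYP-D3(BJ)/def2-SVP in the gas phase on the methylene hydrogen path, 5.7 kcal/mol, is higher than that on the methyl hydrogen path, 4.4 kcal/mol.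

Next I follow each path to its transition state. For the terms I will use, by bond order is meant the Wiberg bond order in the IAO basis, by charge the IAO charge, at B3LYP-D3(BJ)/def2-SVP. I take the methyl hydrogen path to begin with. There I find 1.34 Å for H6-O9 and 1.27 Å for H6-C6 and 2.22 Å for C5-N3 at the transition state of the methyl hydrogen path. H6-C6 and H6-O9 are about equally far along at the transition state of the methyl hydrogen path.

Now the methylene hydrogen path. The calculation shows 1.27 Å for H8-O9 and 1.33 Å for H8-C8 and 2.12 Å for C5-N3 at the transition state of the methylene hydrogen path. H8-C8 and H8-O9 are about equally far along at the transition state of the methylene hydrogen path. In the same structure, C5-N3 and H8-C8 are about equally far along at the transition state of the methylene hydrogen path. Setting the two side by side, the transition state is central in both paths.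

Where do the two paths part? I check the charges on the nitrogen and oxygen. The two paths are about the same in the charge on N3 and the charge on O9, all at the transition state. C5 is the atom I check next. The charge on C5 at the transition state of the methylene hydrogen path, 0.12 e, is more positive than that at the transition state of the methyl hydrogen path, 0.09 e. I turn to the bond that both paths break. C5-N3 at the transition state of the methylene hydrogen path, 2.12 Å, is shorter than that bond at the transition state of the methyl hydrogen path, 2.22 Å.

Does the C5-N3 distance go along with the barrier here?

In this pair the lower barrier in electronic energy above the reactant at its lowest located minimum at ωB97M-V/def2-TZVP//B3LYP-D3(BJ)/def2-SVP in the gas phase goes with the shorter C5-N3 distance at the transition state.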